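`c1nccc2c(-c3cc([NH:1][C:6](=[O:3])[N:4]4[CH2:2]C(C)([CH2:5]4)C)ncc3)cn(C3CCOCC3)c21`

How high is the barrier to turning the urea of this molecule about its C6-N4 bond? Begin with the drawing and read outward from the carbonyl. `c1nccc2c(-c3cc([NH:1][C:6](=[O:3])[N:4]4[CH2:2]C(C)([CH2:5]4)C)ncc3)cn(C3CCOCC3)c21` The carbonyl carbon C6 carries O3 and two nitrogens. N1 bears a hydrogen and links C6 to a pyridine ring, which holds a fused pair of rings, pyrrole and pyridine, and the pyrrole nitrogen carries a saturated six-membered ring containing oxygen. N4 sits in a four-membered ring with C2 and C5 as its neighbours, and the ring carbon opposite N4 bears two methyl groups. The bond C6-N4 is the axis. What happens here is a turn around the bond from carbon to nitrogen of a urea. The drawing makes C5 and C2 equivalent: the two ends differ only in how the rest is folded. The energies and coordinates are those of OrbMol v2, which is a neural network potential.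

The forecaster, seeing only the drawing and the motion, pictured a single climb over one saddle point between ends of nearly equal energy. It traced the barrier mainly to the loss of donation from the N4 lone pair into the carbonyl, a donation weaker than in an amide because N1 feeds the same carbonyl. It reasoned that the electron-poor pyridine ring on N1 drew some of that nitrogen's lone pair away, left N4 a slightly greater share and nudged the barrier up a little. Once the ring had turned, it supposed, the carbonyl could take more donation from N1, and N4 could pyramidalise readily at the saddle, both softening the cost. The small ring pinned its substituents back, it judged, leaving little strain in the ground state to release on twisting. It added that the gas phase offered no outside stabilisation of the more polar planar form, which kept the barrier modest, and it treated the distant rings and the N1 hydrogen as spectators. At the saddle it pictured the axis losing its partial double-bond character and stretching toward a single bond between a carbonyl carbon and a pyramidal nitrogen.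

Now the calculation answers. Counting starts at the first minimum, in gas-phase electronic energy, except where stated. The path demands a climb of 8.4 kcal/mol in electronic energy to the saddle point, and it carries a barrier of 9.4 kcal/mol in free energy at 298 K, low modes after Grimme. The path was followed from a single initial conformer. On the barrier in electronic energy the forecaster gave 10.5 kcal/mol, which is 2.1 kcal/mol too high. Turn now to the two ends. The end minus the start is 0.1 kcal/mol in electronic energy, too little to call one the lower. In free energy at 298 K the end lies at 0.1 kcal/mol against the start. The side of O3 is held by C5 at the outset and by C2 at the finish. At the outset the dihedral angle O3-C6-N4-C5 is about 20°, at the top -51°, at the finish about -145°. At the top C5 and C2 straddle the carbonyl plane and lean toward O3. The forecaster's other claim concerned a distance, and the path can test it. At the outset C6-N4 is 1.37 Å, at the top 1.43 Å, at the finish 1.37 Å. On the axis at the saddle point the forecaster said 1.45 Å, which is 0.02 Å too long. The angle sum at N4 is 345° at the outset, about 320° at the top and 344° at the finish. Just one of the two ways over the top was computed. The forecast also gave N1 a role once the ring had turned, and the bonds at C6 can be read for that. C6-N1 passes from 1.38 Å at the outset to 1.36 Å at the top and to 1.38 Å at the finish. At the top C6-O3 reads 1.21 Å; it is 1.22 Å at the outset and 1.22 Å at the finish. Last comes the origin of these energies. The potential stands in for ωB97M-V with def2-TZVPD.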